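Two bonds have to be made in `C[Si](C)(C)[N:8]=[N+:7]=[N-:3].Fc1cc(F)cc([C:2]#[CH:9])c1>>C[Si](C)(C)[n:8]1[n:7][n:3][c:2](-c2cc(F)cc(F)c2)[cH:9]1`, namely N8-C9 and N3-C2, and no drawn bond has to break outright. As drawn, from left to right, this step is a 1,3-dipolar cycloaddition of an azide to an alkyne. Reading the drawing as a synthetic chemist, I find the trimethylsilyl group on N8, at one end of the chain of three nitrogens, with N7 in the middle and N3 at the other end. On the alkyne, C9 carries the hydrogen and C2 carries the ring with its two fluorines. So N8 ends up joined to the carbon bearing hydrogen, and N3 to the carbon bearing the ring. In the product, N8, N7, N3, C2 and C9 make up a five-membered ring, with N8-N7, N7-N3 and C9-C2 still in place as ring bonds.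

The saddle point between these two ends was located at B3LYP-D3(BJ)/def2-SVP, and the minima on both sides were optimised there too. At the saddle point, N8, N7, N3, C2 and C9 form a ring of five atoms. Every other level here is a single point on those geometries. Two questions are open for anyone planning around such a number. How high is the barrier? And how much does the figure depend on the level chosen?

What follows is electronic energy at B3LYP-D3(BJ)/def2-SVP in the gas phase, with each barrier counted from the separated molecules, wherever nothing else is named. I want the shifts ahead of the barriers themselves, and I start with the level whose name begins like that of the geometry's own. Going from B3LYP-D3(BJ)/def2-SVP to B3LYP/6-31G(d)//B3LYP-D3(BJ)/def2-SVP, in electronic energy in the gas phase, raises the barrier, counted from the separated molecules, by 5.3 kcal/mol. Next in line, going from B3LYP-D3(BJ)/def2-SVP to M06-2X/def2-TZVP//B3LYP-D3(BJ)/def2-SVP, in electronic energy in the gas phase, raises the barrier, counted from the separated molecules, by 7.9 kcal/mol. Last of the three, going from B3LYP-D3(BJ)/def2-SVP to ωB97X-D/6-311+G(d,p)//B3LYP-D3(BJ)/def2-SVP, in electronic energy in the gas phase, raises the barrier, counted from the separated molecules, by 5.2 kcal/mol.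

What, then, does each barrier come to? The starting point is a 16.6 kcal/mol barrier above the separated molecules, in electronic energy at B3LYP-D3(BJ)/def2-SVP in the gas phase. In the same order of levels, the saddle point stands at a 21.9 kcal/mol barrier above the separated molecules, in electronic energy at B3LYP/6-31G(d)//B3LYP-D3(BJ)/def2-SVP in the gas phase. The next figure is a 24.5 kcal/mol barrier above the separated molecules, in electronic energy at M06-2X/def2-TZVP//B3LYP-D3(BJ)/def2-SVP in the gas phase. The third is a 21.8 kcal/mol barrier above the separated molecules, in electronic energy at ωB97X-D/6-311+G(d,p)//B3LYP-D3(BJ)/def2-SVP in the gas phase.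

How much energy separates the two sides of the drawing? The answer starts from a -69.4 kcal/mol reaction energy between the separate, relaxed molecules of the two sides, in electronic energy at B3LYP-D3(BJ)/def2-SVP in the gas phase. Then comes a -64.0 kcal/mol reaction energy between the separate, relaxed molecules of the two sides, in electronic energy at B3LYP/6-31G(d)//B3LYP-D3(BJ)/def2-SVP in the gas phase. After that stands a -65.8 kcal/mol reaction energy between the separate, relaxed molecules of the two sides, in electronic energy at M06-2X/def2-TZVP//B3LYP-D3(BJ)/def2-SVP in the gas phase. The last level has a -70.8 kcal/mol reaction energy between the separate, relaxed molecules of the two sides, in electronic energy at ωB97X-D/6-311+G(d,p)//B3LYP-D3(BJ)/def2-SVP in the gas phase.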